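Question: in the step `COC(=O)C[C:3]1=[CH:5][C@H:6]([SiH3:2])[CH:1]=[CH:7]1>>COC(=O)C[C:3]1=[CH:7][C@@H:1]([SiH3:2])[CH:6]=[CH:5]1`, which bonds change between which labelled atoms, and what barrier does the calculation give for it?

The silyl group, with Si2 as its silicon atom, sits on C6, which also bears one hydrogen and is the one saturated carbon of the five-membered ring. C6 has two ring neighbours: C5, which bears one hydrogen and is double-bonded to C3, and C1, which bears one hydrogen and is double-bonded to C7. C3 carries the ring's other substituent, a methylene group joined to a methyl ester group, and a single bond links C3 to C7, which bears one hydrogen. The step drawn here, read from left to right, is a [1,5]-sigmatropic shift of a silyl group around a cyclopentadiene ring.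

The bond Si2-C6 breaks and the bond Si2-C1 forms in the same step, and C1 is a direct ring neighbour of C6. In the ring, C1-C7 drops to a single bond and C3-C5 drops to a single bond, while C6-C5 rises to a double bond and C7-C3 rises to a double bond. No bond of the methylene group or the ester group changes, and C3 bears that substituent on both sides of the arrow.

In the product, C1 is the saturated ring carbon and bears the silyl group and one hydrogen, and the new double bonds leave C6 with one hydrogen. Read without labels, the two structures have the same connectivity and opposite configuration at the carbon bearing silicon: the product is the mirror image of the reactant.

On geometries from B3LYP-D3(BJ)/def2-SVP throughout: electronic energies in the gas phase, with barriers from the reactant at its lowest located minimum. From B3LYP/def2-SVP to B3LYP-D3(BJ)/def2-SVP this step's barrier goes from 15.0 kcal/mol to 14.0 kcal/mol: by -1.0 kcal/mol. Of its class 212 steps are computed alike: for them that move has a median of -0.4 kcal/mol, and eight of ten lie between -1.1 kcal/mol and +0.4 kcal/mol: this step lies inside that span. The class's median move, -0.4 kcal/mol, is small: what counts on a next step of this class computed alike is the allowance: the barrier at B3LYP/def2-SVP with the median added came within 0.8 kcal/mol of the barrier at B3LYP-D3(BJ)/def2-SVP in eight of ten or more of these steps. This step's own sum, 14.6 kcal/mol, misses its barrier at B3LYP-D3(BJ)/def2-SVP by 0.6 kcal/mol: within the allowance.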